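`COc1ccc([C:9]#[N+:2][CH2-:5])cc1.CC[C:3]#[CH:1]`

Take the two bonds that have to be made, C9-C1 and C5-C3, and read them off the reaction as drawn: `COc1ccc([C:9]#[N+:2][CH2-:5])cc1.CC[C:3]#[CH:1]>>CC[C:3]1=[CH:1][C:9](c2ccc(OC)cc2)=[N:2][CH2:5]1`. The step drawn here, read from left to right, is a 1,3-dipolar cycloaddition of a nitrile ylide to an alkyne.

What are the two molecules? On the left you have the nitrile ylide `[CH2-:5][N+:2]#[C:9]c1ccc(OC)cc1`, a chain of three atoms: C9, N2 and C5. C9 is tied to the nitrogen by a triple bond, the nitrogen carries the formal plus charge, and C5 carries the formal minus charge and two hydrogens. C9 also bears a benzene ring, with a methoxy group para to the point of attachment. Beside it stands the alkyne `[CH:1]#[C:3]CC`, a chain of four carbons with its triple bond at the end. C1 is the terminal carbon and bears one hydrogen; C3 bears an ethyl group.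

What joins what? The two ends of the ylide chain meet the two carbons of the alkyne: C9 goes to C1, and C5 goes to C3. And what has to be broken? As drawn, no bond breaks outright. C1-C3 is triple in the alkyne and double in the product, and the carbon-nitrogen triple bond of the ylide is drawn as a double bond.

Where does that leave you? With `CC[C:3]1=[CH:1][C:9](c2ccc(OC)cc2)=[N:2][CH2:5]1`, a five-membered ring closed by the two new bonds, which carries no formal charges. C9 now bears the benzene ring on a ring carbon double-bonded to nitrogen, and C5 is a ring methylene.

Gas phase, electronic energies, barriers from the separated molecules; the geometries come from B3LYP-D3(BJ)/def2-SVP. At B3LYP/def2-SVP this step's barrier is 12.7 kcal/mol, at B3LYP-D3(BJ)/def2-SVP 7.2 kcal/mol: a move by -5.5 kcal/mol. Eight of ten of the 31 steps of its class computed alike show a move between -11.5 kcal/mol and -5.6 kcal/mol, with a median of -6.4 kcal/mol: this step lies over the upper end of that span. In eight of ten or more of these steps the class's median, added to the barrier at B3LYP/def2-SVP, gave the barrier at B3LYP-D3(BJ)/def2-SVP to within 5.1 kcal/mol: on a next step of the class computed alike allow for that much. For this step the sum is 6.3 kcal/mol and the barrier at B3LYP-D3(BJ)/def2-SVP 7.2 kcal/mol: 0.9 kcal/mol apart, within the allowance; the allowance is the longer of the span's two sides, so a step beyond the span's nearer end can still lie within the allowance; without the median added the miss is 5.5 kcal/mol; this step is one of the 31 steps counted.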